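We begin with the bonds that form and break, and for that you need the whole step in front of you: `[Au+:1]<-1(<-[C:5](#[C:4]1c1c(c([O:7]Cc2cn(C/C=C(/C)CCC=C(C)C)nn2)ccc1)[OH:6])C)<-[P:3](C(C)(C)C)(c1c(-c2ccccc2)cccc1)C(C)(C)C>>[Au:1](<-[P:3](C(C)(C)C)(C(C)(C)C)c1c(cccc1)-c1ccccc1)[c:4]1c2cccc([O:7]Cc3cn(nn3)C/C=C(\CCC=C(C)C)C)c2[oH+:6][c:5]1C`. As the drawing has it, C5-O6 forms, and Au1-C5 breaks. Both geometries and energies were computed with a neural network potential named OrbMol v2. What sits on the metal? In the starting complex Au1 holds a biphenylyl di-tert-butylphosphine. Au1 also holds the alkyne side-on through C4 and C5. Follow that alkyne and you find a methyl group on C5 and a benzene ring on C4. A ring carbon ortho to the alkyne bears the hydroxyl group of O6 and H6, and the ring carbon after that bears O7, an ether oxygen. From O7 a methylene group leads to a triazole, and the triazole carries a dienyl chain. What happens here is the attack of an ortho heteroatom on an aryl alkyne bound to gold. In the end form, O6 belongs to a five-membered ring with C4 and C5, fused to the benzene ring; it still carries H6, and Au1 sits on C4 alone. The complex holds a single positive charge overall, with no counterion.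

The drawing leaves the shape open, and you can ask about it in turn. How far has the new bond come at the saddle? C5-O6 runs from 1.85 Å in the transition structure to 1.55 Å in the product form. When does the metal let go of C5? Au1-C5 is 2.28 Å in the reactant form, 2.89 Å in the transition structure and 3.00 Å in the product form. Where does the metal go instead? Au1-C4 is 2.25 Å in the reactant form, 2.09 Å at the saddle point and 2.07 Å in the product form, and in the reactant form the angle Au1-C4-C5 is 75°, at the saddle point 116°, in the product form 123°. What happens to the alkyne itself? C4-C5 passes from 1.23 Å in the reactant form to 1.29 Å in the transition structure and to 1.32 Å in the product form. Where does H6 go as O6 enters the ring? In the reactant form the contact H6···O7 is 2.1 Å, at the transition state 2.6 Å, in the product form 2.8 Å. And the phosphine? Au1-P3 is 2.33 Å at all three points, and at the saddle point the angle P3-Au1-C4 is 176°, in the product form 177°.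

OrbMol v2 approximates ωB97M-V/def2-TZVPD; a small network trained at this level on similar steps corrected its electronic energies. With that in hand, turn to the energies. The measure is gas-phase electronic energy, from the starting form. The step demands a climb of 22.1 kcal/mol to the saddle point. The barrier is that of one initial conformer. What do you get for that climb? The second minimum sits 20.1 kcal/mol above the first. The product form then faces a return barrier of 2.0 kcal/mol. With zero-point energy the reverse barrier lies under one kcal/mol. One barrier of the step, forward or back, is near the error of the method. Just this one step of the cycle was computed.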